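We start with what the forecaster could see: the drawn structures and the bonds that change. It could see no number from any calculation. Let us put the step on the board: `C=CS(=O)(=O)[C@H]1C[C@@H](C(=O)OC)[N@@+:1]([CH2:8][CH:6]=[CH2:5])([O-:4])[C@H]1c1ccccc1>>O=C(OC)[C@H]1[N:1]([C@@H](c2ccccc2)[C@@H](S(=O)(=O)C=C)C1)[O:4][CH2:5][CH:6]=[CH2:8]`

This is a [2,3]-sigmatropic shift of an N-allyl amine oxide.

Let us read the drawing together. The reactant has a five-membered ring, with an ester group, a sulfonyl group and a phenyl group on its carbons. N1 carries a formal positive charge and O4 a formal negative charge, and C8 ties the allyl group to N1. C5-O4 forms and C8-N1 breaks. C6-C8 rises to a double bond and C5-C6 becomes a single bond. In the product, N1 is neutral and bonded to O4.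

What can one say from that alone? The forecaster reasoned that the separated charges on N1 and O4 would be neutralised in the product, and that nothing would stabilise that dipole in the reactant in the gas phase. It expected a clearly exothermic step. It expected the ester and sulfonyl groups to weaken C8-N1 and make N1 a better leaving centre, while they should slightly reduce the nucleophilicity of O4. Weak contacts from nearby hydrogens to O4 in the reactant might add a little to the barrier. From these arguments the forecaster inferred a figure for the barrier. For the transition state the forecaster pictured both bonds as partial, with C8-N1 stretched from its normal length and C5-O4 long.

Now we open the calculation. The neural network potential OrbMol v2 gave both geometries and energies. For this step, the scale is gas-phase electronic energy, from the reactant-side minimum.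

We write the energy balance on the board: the step comes with a -10.2 kcal/mol reaction energy between the minima at either end. How high is the saddle point? The calculation arrives at a barrier that comes to 22.4 kcal/mol. The blind guess of 16.0 kcal/mol for the barrier lies 6.4 kcal/mol under the calculated value. The path began from one starting conformer.

Now the breaking bond. The reactant has C8-N1 measuring 1.52 Å in the path's first minimum, and the computed saddle point shows a C8-N1 length of 2.00 Å at the transition state. The guess of 1.97 Å for C8-N1 is 0.03 Å shorter than the calculated value.

How far have the bonds changed in that one structure? Here, the bond orders are Wiberg values, by GFN2-xTB. The transition state carries a C8-N1 bond order of 0.37 in the transition state and a C5-O4 bond order of 0.37. Within the allyl unit, the same structure has a C6-C8 bond order of 1.45 and a C5-C6 bond order of 1.49.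

That leaves the carbon-oxygen bond. The product has C5-O4 measuring 1.43 Å at the product end, and the saddle point shows C5-O4 measuring 2.03 Å at the saddle. The guess of 2.08 Å for C5-O4 is 0.05 Å longer than the calculated value. The potential imitates ωB97M-V with def2-TZVPD. To match DFT on like steps, the energy of the saddle point was lowered by three tenths of a kcal/mol.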